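How far along its path does the saddle point of this step lie, and does the step go with its class?

Let us begin at the reactant end of the path, before any bond has started to change, and take the reaction as drawn: `O=c1o[cH:7][cH:4][cH:8][c:9]1C(F)(F)F.CC(C)(C)[C:2]#[CH:5]>>CC(C)(C)[C:2]1=[CH:5][C@H:7]2OC(=O)[C@:9]1(C(F)(F)F)[CH:8]=[CH:4]2`. As drawn, from left to right, this step is a Diels-Alder reaction of a 2-pyrone with an alkyne.

At this end there are two separate molecules. One is the pyrone `O=c1occcc1C(F)(F)F`, a six-membered ring of five carbons and one oxygen, with a carbonyl group beside the ring oxygen and a trifluoromethyl group on the next carbon along. The other is the alkyne `C#CC(C)(C)C`, a terminal triple bond with a tert-butyl group on its inner carbon.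

Now put the labels on. Going round the pyrone from the ring oxygen, we meet C7, C4, C8 and C9, and then the carbonyl carbon, which closes the ring back to the oxygen. C7 carries one hydrogen and is bonded to the ring oxygen. C4 and C8 each carry one hydrogen. C9 carries the trifluoromethyl group, has no hydrogen, and is bonded to the carbonyl carbon. Written with localised double bonds, the ring has C4-C7 and C9-C8 as double bonds and C8-C4 as a single bond. In the alkyne, C2 carries the tert-butyl group, C5 carries one hydrogen, and C2-C5 is the triple bond.

Next, read across the arrow. Two bonds form: C9-C2 and C7-C5. C9-C2 is a new bond between the carbon with the trifluoromethyl group and the carbon with the tert-butyl group. C7-C5 is a new bond between the carbon beside the ring oxygen and the hydrogen-bearing end of the alkyne. No bond breaks in the drawing; four change their order. C8-C4 rises to a double bond. C9-C8 drops to a single bond, and C4-C7 drops to a single bond. C2-C5 drops to a double bond.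

The product is bicyclic, with C7 and C9 as its two bridgeheads. Three bridges of two atoms each join them: C5 and C2, now doubly bonded; C4 and C8, now doubly bonded; and the ring oxygen with the carbonyl carbon. C7 keeps its hydrogen and its oxygen. C9 keeps its trifluoromethyl group and now has four carbon neighbours. The tert-butyl group stands on C2, beside the bridgehead C9.

Energies are electronic, at B3LYP-D3(BJ)/def2-SVP in the gas phase, counted from the complex of the two partners; how far a bond has come means the share made of its change in Wiberg bond order between the path's two ends. The barrier comes to 26.4 kcal/mol, the reaction energy to -23.7 kcal/mol. At the saddle point C9-C2 measures 2.86 Å (bond order 0.19) and C7-C5 measures 1.90 Å (bond order 0.51). 35%: so far, on the mean, the two forming bonds have come at the saddle point; over 157 steps of the class, computed alike, the median is 33%, and the middle eight tenths run from 31% to 35%: this step lies at the upper edge of that span, within a point of its end. These steps split at their median reaction energy, -31.9 kcal/mol: the more downhill half has its saddle points at a median of 32%, the other half at 34%: in this class the bonds have come less far at the saddle points of the more downhill steps; this step is of the less downhill half. Three classes, computed alike and ordered by their median reaction energies, each with that median and, behind it, the median of how far the bonds have come at its saddle points: 229 steps of the kind a 1,3-dipolar cycloaddition of a nitrone to an alkyne: -43.2 kcal/mol, 31%; this step's own class, 157 steps: -31.9 kcal/mol, 33%; 114 steps of the kind a retro-Diels-Alder loss of an alkene from a bicyclooctadiene to an arene: -5.2 kcal/mol, 51%. Eight of ten or more of the steps of this step's class keep within 2 points of its median; allow for as much on a next step of the class; less far the more downhill that next step is.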